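What does "the barrier" mean for the step `CC(=O)[C:6]1=[C:2](Cl)[C@H:5]2CC[C@@H:3]1[C:4]2=[O:9]>>CC(=O)[C:6]1=[CH:3]CC[CH:5]=[C:2]1Cl.[C-:4]#[O+:9]`, and how high is it?

Two bonds break, C5-C4 and C3-C4, and they are the two bonds that tie C4 to the ring. C4 departs with O9 as carbon monoxide. C5-C2 and C6-C3 rise to double bonds, C2-C6 drops to a single bond, and C4-O9, drawn double in the ketone, is drawn triple in the departing molecule. C2 bears the chlorine and C6 the acetyl group, and neither substituent takes part in the bond changes. The reactant is bridged: a six-membered ring carries a one-carbon bridge, and that bridge is the ketone carbon. The six-membered ring remains in the diene.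

The step drawn here, read from left to right, is a cheletropic loss of carbon monoxide from a cyclic ketone to a diene.

Three questions are open. How high does the saddle point lie above the reactant? How far does that number move with the kind of energy? How far does it move with the level of theory?

A number needs a convention. Unless something else is named, an energy here is an electronic energy at ωB97M-V/def2-TZVP on geometries from B3LYP-D3(BJ)/def2-SVP in the gas phase, and a barrier is counted from the reactant at its lowest located minimum. In the calculation, the step has a barrier in electronic energy above the reactant at its lowest located minimum at ωB97M-V/def2-TZVP//B3LYP-D3(BJ)/def2-SVP in the gas phase that comes to 38.6 kcal/mol.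

This bare electronic energy is the starting point for the other kinds. With zero-point energy included, the step shows a barrier in electronic energy with zero-point energy above the reactant at its lowest located minimum at ωB97M-V/def2-TZVP//B3LYP-D3(BJ)/def2-SVP in the gas phase that comes to 35.9 kcal/mol. For enthalpy, the same saddle point has a barrier in enthalpy above the reactant at its lowest located minimum at ωB97M-V/def2-TZVP//B3LYP-D3(BJ)/def2-SVP in the gas phase that comes to 36.4 kcal/mol. The next kind is free energy, and here the step carries a barrier in free energy (harmonic, 1 atm) above the reactant at its lowest located minimum at ωB97M-V/def2-TZVP//B3LYP-D3(BJ)/def2-SVP in the gas phase that comes to 35.1 kcal/mol.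

The soft vibrations can be handled in another way. The treatment of low modes after Grimme gives each vibration an entropy between that of a harmonic oscillator and that of a free rotor, closer to the rotor the softer the vibration, while zero-point energy and enthalpy stay harmonic. With this treatment, the computed step has a barrier in free energy (low modes after Grimme, 1 atm) above the reactant at its lowest located minimum at ωB97M-V/def2-TZVP//B3LYP-D3(BJ)/def2-SVP in the gas phase that comes to 35.5 kcal/mol.

The standard state is the remaining choice. On the concentration scale, the harmonic treatment comes out as a barrier in free energy (harmonic, 1 M) above the reactant at its lowest located minimum at ωB97M-V/def2-TZVP//B3LYP-D3(BJ)/def2-SVP in the gas phase that comes to 35.1 kcal/mol. The low-mode treatment on that scale comes out as a barrier in free energy (low modes after Grimme, 1 M) above the reactant at its lowest located minimum at ωB97M-V/def2-TZVP//B3LYP-D3(BJ)/def2-SVP in the gas phase that comes to 35.5 kcal/mol.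

Now the geometries stay as they are and the level of theory changes. On the geometries optimised at B3LYP-D3(BJ)/def2-SVP, the saddle point's and those of the minima on both sides, the barrier in electronic energy above the reactant at its lowest located minimum in the gas phase comes to 35.9 kcal/mol at B3LYP-D3(BJ)/def2-SVP, 36.1 kcal/mol at M06-2X/6-311+G(d,p), 36.2 kcal/mol at M06-2X/def2-TZVP, 40.5 kcal/mol at PBE0-D3(BJ)/def2-TZVP and 38.6 kcal/mol at ωB97M-V/def2-TZVP. Each of the other levels can be set against the level of the geometries. In electronic energy in the gas phase, the change from B3LYP-D3(BJ)/def2-SVP to M06-2X/6-311+G(d,p)//B3LYP-D3(BJ)/def2-SVP moves the barrier, counted from the reactant at its lowest located minimum, by 0.2 kcal/mol, which counts as about the same. Next, in electronic energy in the gas phase, the change from B3LYP-D3(BJ)/def2-SVP to M06-2X/def2-TZVP//B3LYP-D3(BJ)/def2-SVP moves the barrier, counted from the reactant at its lowest located minimum, by 0.3 kcal/mol, which counts as about the same. Then, in electronic energy in the gas phase, the change from B3LYP-D3(BJ)/def2-SVP to PBE0-D3(BJ)/def2-TZVP//B3LYP-D3(BJ)/def2-SVP raises the barrier, counted from the reactant at its lowest located minimum, by 4.7 kcal/mol.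

Where does the step lead? The step has a reaction energy in electronic energy between the minima at the two ends of the path at B3LYP-D3(BJ)/def2-SVP in the gas phase that comes to 11.2 kcal/mol. The step has a reaction energy in electronic energy between the minima at the two ends of the path at ωB97M-V/def2-TZVP//B3LYP-D3(BJ)/def2-SVP in the gas phase that comes to 8.6 kcal/mol.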